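I start with the drawing: `CC[N+:5](=[CH2:4])[O-:8].C/[CH:2]=[CH:6]/[N+](=O)[O-]>>CC[N:5]1[CH2:4][C@@H:2](C)[C@H:6]([N+](=O)[O-])[O:8]1`. I read the groups off it. C4 is a methylene end, with two hydrogens and no other group. It is double-bonded to N5. N5 carries the ethyl group and O8, with a formal plus on N5 and a formal minus on O8. On the other molecule, C2 carries a methyl group and C6 carries the nitro group. C2 and C6 share the double bond.

As drawn, from left to right, this step is a 1,3-dipolar cycloaddition of a nitrone to an alkene.

Partner A is `[CH2:4]=[N+:5]([O-:8])CC`, which bears C4, N5 and O8, and partner B is `C/[CH:2]=[CH:6]/[N+](=O)[O-]`, which bears C2 and C6.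

Now the bonds. C4-C2 forms. O8-C6 forms. C4-N5 drops to a single bond, and C2-C6 drops to a single bond. The product has a five-membered ring of N5, C4, C2, C6 and O8. I commit to that list and move on.

What comes from the structures alone? The forecaster reasoned that the nitro group would lower the accepting orbital of partner B. It thought partner A a good donor. It judged the height of the barrier from that pairing. The forecaster reasoned that unsubstituted C4 would approach C2 and that C4-C2 would be the more developed bond. It expected O8-C6 to lag at the nitro-bearing carbon and to be the longer of the two.

I go to the saddle point. The optimised structure has 2.00 Å for C4-C2 and 2.23 Å for O8-C6 at the transition state. The forecast of 2.15 Å for C4-C2 was 0.15 Å too long, which counts as a hit. The forecast of 2.35 Å for O8-C6 was 0.12 Å too long, which counts as a hit.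

How far has each bond come? The charges are IAO charges and the bond orders are of Wiberg's kind, in the IAO basis, at B3LYP-D3(BJ)/def2-SVP. C4-C2 has made 49% of its change in bond order at the transition state, and O8-C6 has made 26% of its change in bond order. Along the path O8-C6 lags behind C4-C2. The blind forecast that C4-C2 would be further along than O8-C6 at the transition state holds: at the transition state, C4-C2 is further along than O8-C6.

I check the bonds of the partners themselves next. Here I find C4-N5 with a bond order of 1.30 at the transition state, C2-C6 with a bond order of 1.41 and N5-O8 with a bond order of 1.29. The transition state is early. The path has a single stage. The saddle point has a single imaginary frequency of 458i cm-1, and in that motion C4-C2 makes up 88% of the stretching of the two forming bonds in the imaginary mode.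

How high is the climb? What follows is enthalpy at ωB97M-V/def2-TZVP on geometries from B3LYP-D3(BJ)/def2-SVP in the gas phase, with each barrier counted from the separated molecules, wherever nothing else is named. The calculation gives a 10.5 kcal/mol barrier in enthalpy above the separated molecules at ωB97M-V/def2-TZVP//B3LYP-D3(BJ)/def2-SVP in the gas phase. On that height, the blind forecast of 13.0 kcal/mol for the barrier in enthalpy above the separated molecules at ωB97M-V/def2-TZVP//B3LYP-D3(BJ)/def2-SVP in the gas phase was 2.5 kcal/mol too high.

What does it cost to bend each partner into shape? The electronic distortion energy of partner B at B3LYP-D3(BJ)/def2-SVP in the gas phase, 12.2 kcal/mol, is smaller than that of partner A, 13.6 kcal/mol. I need the balance with the attraction too. The 13.6 kcal/mol of electronic energy to distort partner A, the 12.2 kcal/mol of electronic energy to distort partner B and the electronic interaction energy of -22.7 kcal/mol between them add up to the barrier of 3.1 kcal/mol in electronic energy above the separated molecules at B3LYP-D3(BJ)/def2-SVP in the gas phase.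

Last question: where does the step end? The ring stands closed at a C4-C2 distance of 1.54 Å at the product end of the path and an O8-C6 distance of 1.37 Å. The step finishes with a reaction energy that comes to -33.8 kcal/mol in enthalpy between the separate, relaxed molecules of the two sides at ωB97M-V/def2-TZVP//B3LYP-D3(BJ)/def2-SVP in the gas phase.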